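`[CH2:9]=[S+:6][O-:2].C[C:8](C)=[CH:4]C=O`

Which groups sit on the reacting atoms? In the first molecule, C9 is a methylene end with two hydrogens and a double bond to S6. S6 carries the positive formal charge and is bonded to O2, which carries the negative one. In the second molecule, C8 and C4 share a carbon-carbon double bond. C8 bears two methyl groups, and C4 bears one hydrogen and the formyl group.

What do the structures do to each other? The step as drawn is `[CH2:9]=[S+:6][O-:2].C[C:8](C)=[CH:4]C=O>>C[C:8]1(C)[CH2:9][S:6][O:2][C@@H:4]1C=O`. Two bonds form, C9-C8 and O2-C4. C8-C4 drops to a single bond, and so does C9-S6. The product holds a five-membered ring of C8, C9, S6, O2 and C4, with the formyl group still on C4.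

As drawn, from left to right, this step is a 1,3-dipolar cycloaddition of a sulfine (a thiocarbonyl oxide) to an alkene.

The saddle point of this step is the exo one, with the formyl group s-cis to the C8-C4 double bond, and the reacting atoms form a ring of five atoms there. How high does it stand, and how many answers can that question have? What follows is electronic energy at ωB97M-V/def2-TZVP on geometries from B3LYP-D3(BJ)/def2-SVP in the gas phase wherever nothing else is named, with each barrier counted from the separated molecules. Counted this way, the step has a barrier of 21.2 kcal/mol in electronic energy above the separated molecules at ωB97M-V/def2-TZVP//B3LYP-D3(BJ)/def2-SVP in the gas phase.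

Is the separated pair the only possible starting point? The same saddle point also has a barrier of 27.0 kcal/mol in electronic energy above the complex of the two partners at ωB97M-V/def2-TZVP//B3LYP-D3(BJ)/def2-SVP in the gas phase.

How far apart do the two zeros lie on the level used for the geometries? Counted from the complex of the two partners the barrier in electronic energy at B3LYP-D3(BJ)/def2-SVP in the gas phase is 8.4 kcal/mol higher than counted from the separated molecules. Keep basis-set superposition in mind: with a double-zeta basis, partners that sit close use each other's basis functions, so the complex and the saddle point both come out a few kcal/mol too low relative to the separated molecules.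

What happens when the structures stay as they are and only the energy is taken anew? Side by side, with the saddle point and the minima on both sides kept as optimised at B3LYP-D3(BJ)/def2-SVP, the barrier in electronic energy above the separated molecules in the gas phase comes to 9.6 kcal/mol at B3LYP-D3(BJ)/def2-SVP, 12.8 kcal/mol at M06-2X/6-31G(d), 9.0 kcal/mol at PBE0-D3(BJ)/def2-SVP, 16.4 kcal/mol at PBE0-D3(BJ)/def2-TZVP and 21.2 kcal/mol at ωB97M-V/def2-TZVP.

How far does each level move the number from the one that made the geometries? Set against B3LYP-D3(BJ)/def2-SVP, M06-2X/6-31G(d)//B3LYP-D3(BJ)/def2-SVP raises the barrier, counted from the separated molecules, by 3.2 kcal/mol, both in electronic energy in the gas phase. Next, set against B3LYP-D3(BJ)/def2-SVP, PBE0-D3(BJ)/def2-SVP//B3LYP-D3(BJ)/def2-SVP moves the barrier, counted from the separated molecules, by 0.7 kcal/mol, which counts as about the same, both in electronic energy in the gas phase. With the triple-zeta basis, set against B3LYP-D3(BJ)/def2-SVP, PBE0-D3(BJ)/def2-TZVP//B3LYP-D3(BJ)/def2-SVP raises the barrier, counted from the separated molecules, by 6.8 kcal/mol, both in electronic energy in the gas phase.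

Where does the step lead once the ring has closed?

The step shows a reaction energy of -25.4 kcal/mol in electronic energy between the minima at the two ends of the path at ωB97M-V/def2-TZVP//B3LYP-D3(BJ)/def2-SVP in the gas phase.

It shows a reaction energy of -29.8 kcal/mol in electronic energy between the minima at the two ends of the path at B3LYP-D3(BJ)/def2-SVP in the gas phase.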